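`C=C[C:3]#[N+:8][O-:9].COC(=O)[C:6](SC)=[CH2:7]`

Let us start with the bonds. C3-C7 forms and O9-C6 forms, and with them a ring closes between `C=C[C:3]#[N+:8][O-:9]` and `[CH2:7]=[C:6](SC)C(=O)OC`. In the drawn structures C3-N8 drops to a double bond and C7-C6 drops to a single bond. The whole step, with labels, is `C=C[C:3]#[N+:8][O-:9].COC(=O)[C:6](SC)=[CH2:7]>>C=C[C:3]1=[N:8][O:9][C@@:6](SC)(C(=O)OC)[CH2:7]1`. C3 carries a vinyl group; C6 carries a methylthio group and a methyl ester, while C7 is a plain methylene end. At the saddle point the reacting atoms form a ring of five atoms, with the ester carbonyl group s-trans to the reacting double bond beside it.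

How high is the barrier, then? And which number do we mean when we say that word? We need a convention before we write anything on the board: unless something else is named, an energy here is an electronic energy at ωB97M-V/def2-TZVP on geometries from B3LYP-D3(BJ)/def2-SVP in the gas phase, and a barrier is counted from the separated molecules. For this saddle point the calculation finds a barrier in electronic energy above the separated molecules at ωB97M-V/def2-TZVP//B3LYP-D3(BJ)/def2-SVP in the gas phase that comes to 8.1 kcal/mol.

Now we turn to the kinds of energy. With the vibrational ground level included we have a barrier in electronic energy with zero-point energy above the separated molecules at ωB97M-V/def2-TZVP//B3LYP-D3(BJ)/def2-SVP in the gas phase that comes to 9.0 kcal/mol. Next comes a barrier in enthalpy above the separated molecules at ωB97M-V/def2-TZVP//B3LYP-D3(BJ)/def2-SVP in the gas phase that comes to 8.5 kcal/mol. What does the free energy do? Computed for the same saddle point is a barrier in free energy (harmonic, 1 atm) above the separated molecules at ωB97M-V/def2-TZVP//B3LYP-D3(BJ)/def2-SVP in the gas phase that comes to 22.1 kcal/mol. Put as a shift, going from electronic energy to free energy (harmonic, 1 atm) at B3LYP-D3(BJ)/def2-SVP in the gas phase raises the barrier, counted from the separated molecules, by 14.0 kcal/mol.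

What about the soft vibrations? In the treatment after Grimme, the entropy of each vibration is placed between that of a harmonic oscillator and that of a free rotor, nearer to the rotor the softer the vibration is, while zero-point energy and enthalpy stay harmonic. Treated that way, we get a barrier in free energy (low modes after Grimme, 1 atm) above the separated molecules at ωB97M-V/def2-TZVP//B3LYP-D3(BJ)/def2-SVP in the gas phase that comes to 22.5 kcal/mol. The standard state is the remaining choice, and there we write down a barrier in free energy (harmonic, 1 M) above the separated molecules at ωB97M-V/def2-TZVP//B3LYP-D3(BJ)/def2-SVP in the gas phase that comes to 20.2 kcal/mol. With both changes made, the board shows a barrier in free energy (low modes after Grimme, 1 M) above the separated molecules at ωB97M-V/def2-TZVP//B3LYP-D3(BJ)/def2-SVP in the gas phase that comes to 20.6 kcal/mol.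

Then the level of theory, with nothing moved in the structures: on the geometries optimised at B3LYP-D3(BJ)/def2-SVP, the saddle point's and those of the minima on both sides, the barrier in electronic energy above the separated molecules in the gas phase comes to 1.5 kcal/mol at B3LYP-D3(BJ)/def2-SVP, 1.0 kcal/mol at B3LYP-D3(BJ)/6-31G(d), 2.2 kcal/mol at PBE0-D3(BJ)/def2-SVP and 8.1 kcal/mol at ωB97M-V/def2-TZVP. Against the level of the geometry, in electronic energy in the gas phase, the change from B3LYP-D3(BJ)/def2-SVP to B3LYP-D3(BJ)/6-31G(d)//B3LYP-D3(BJ)/def2-SVP moves the barrier, counted from the separated molecules, by 0.5 kcal/mol, which counts as about the same. Likewise, in electronic energy in the gas phase, the change from B3LYP-D3(BJ)/def2-SVP to PBE0-D3(BJ)/def2-SVP//B3LYP-D3(BJ)/def2-SVP moves the barrier, counted from the separated molecules, by 0.7 kcal/mol, which counts as about the same.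

The media come at the end. For acetonitrile, going from the gas phase to a conductor-like polarizable continuum model of acetonitrile at B3LYP-D3(BJ)/def2-SVP, in electronic energy, raises the barrier, counted from the separated molecules, by 1.5 kcal/mol, and going from the gas phase to the SMD (solvation model based on density) continuum model of acetonitrile at B3LYP-D3(BJ)/def2-SVP, in electronic energy, moves the barrier, counted from the separated molecules, by 0.9 kcal/mol, which counts as about the same. For toluene, going from the gas phase to a conductor-like polarizable continuum model of toluene at B3LYP-D3(BJ)/def2-SVP, in electronic energy, moves the barrier, counted from the separated molecules, by 0.9 kcal/mol, which counts as about the same, and going from the gas phase to the SMD (solvation model based on density) continuum model of toluene at B3LYP-D3(BJ)/def2-SVP, in electronic energy, raises the barrier, counted from the separated molecules, by 1.2 kcal/mol.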